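In `[H]/N=C\[N+:9](N)=[C-:5]\[H].C#[CH:1]>>[H]/N=C\[N:9](N)[CH2:5][C:1]#C`, two bonds have to be made, C5-H1 and C5-C1, and one has to be broken, C1-H1. Steps of two public data sets, computed anew, with the same pattern of forming, breaking and order-changing bonds between the same elements make up its class. One reactant, `[H]/N=C\[N+:9](N)=[C-:5]\[H]`, is built around N9, which carries a formal positive charge and three substituents: C5, joined to it by a double bond; an amino group, joined by a single bond; and the carbon of an imine unit, also joined by a single bond. That imine carbon bears one hydrogen and is double bonded to a nitrogen that bears one hydrogen of its own. C5 carries a formal negative charge, and its sole substituent beyond N9 is one hydrogen. The other reactant is ethyne, `C#[CH:1]`, two carbons joined by a triple bond with one hydrogen on each: C1 bears H1, and the second carbon bears a hydrogen that takes no part in the change. H1 passes from C1 to C5, and C1 attaches to C5 in the same step, so one carbon receives both partners of the broken bond. In that step C5-N9 drops to a single bond, and the two formal charges are gone. At the saddle point, three of the four named atoms, C5, C1 and H1, form a ring, and C5-N9 lies outside that ring. The product, `[H]/N=C\[N:9](N)[CH2:5][C:1]#C`, has C5-H1 and C5-C1 as its new bonds: C5 now bears two hydrogens, C1 bears C5 in place of H1 and retains its triple bond, and N9 is a neutral nitrogen. Geometries from B3LYP-D3(BJ)/def2-SVP; on them electronic energies in the gas phase, barriers from the separated molecules. -3.6 kcal/mol: by so much this step's barrier moves from B3LYP/def2-SVP, 19.7 kcal/mol, to B3LYP-D3(BJ)/def2-SVP, 16.1 kcal/mol. Eight of ten of the 48 steps of its class computed alike show a move between -6.2 kcal/mol and -3.6 kcal/mol, with a median of -4.5 kcal/mol: this step lies at the upper edge of that span. In eight of ten or more of these steps the class's median, added to the barrier at B3LYP/def2-SVP, gave the barrier at B3LYP-D3(BJ)/def2-SVP to within 1.7 kcal/mol: on a next step of the class computed alike allow for that much. For this step too the sum came within the allowance: 15.2 kcal/mol, 0.9 kcal/mol from its barrier at B3LYP-D3(BJ)/def2-SVP; with nothing added the two barriers lie 3.6 kcal/mol apart; this step is one of the 48 steps counted.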